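B: How high is the barrier for this step: `C(CCN1CC[CH:3](CC1)[C@H:4]([O:5][C:8](C)=[O:7])c1ccc(cc1)F)Cc1ccccc1>>[C:8]([OH:7])(=[O:5])C.C(Cc1ccccc1)CCN1CC[C:3](CC1)=[CH:4]c1ccc(F)cc1`?

A: This is a loss of acetic acid from an acetate.

B: Read it off the drawing. What has to change?

A: O7-H3 forms, while O5-C4 breaks and C3-H3 breaks. C8-O7 becomes a single bond. C8-O5 rises to a double bond. C4-C3 becomes double as well.

B: So which oxygen is which?

A: In the reactant, O5 is the ester oxygen bonded to C4, and O7 is the carbonyl oxygen on C8. In the acetic acid, O5 is the carbonyl oxygen, and O7 carries the former H3.

B: What sits on the reacting atoms?

A: C4 carries the fluorophenyl group, O5 and one hydrogen. It is a stereocentre in the reactant, and that stereocentre is gone in the alkene. C3 is a ring carbon and carries H3. The ring has six atoms, one of them nitrogen, and that nitrogen bears a chain of four carbons ending in a phenyl group.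

B: Then the questions are plain. How far apart are O5 and C4 in the transition structure? Does H3 stand closer to C3 or to O7 there?

A: In the reactant, the two bonds that break show O5-C4 at 1.46 Å at the path's reactant end and a C3-H3 distance of 1.09 Å at the start of the path. The calculation finds 1.42 Å for O7-H3 and 2.15 Å for O5-C4 and 1.26 Å for C3-H3 in the transition state. In the product, the acid has an O7-H3 distance of 0.98 Å at the path's product end.

B: And what do those distances mean for the bonding?

A: Now the bonding itself: bond orders are of Wiberg's kind, computed with GFN2-xTB. The two bonds to H3 show a bond order of 0.50 for C3-H3 at the saddle point and a bond order of 0.28 for O7-H3. For the bond between the acetate and its carbon, the computed structure shows a bond order of 0.22 for O5-C4.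

B: What about the bonds around C8, and C4-C3?

A: At C8 the computed structure carries a bond order of 1.41 for C8-O7 and a bond order of 1.51 for C8-O5. The C4-C3 bond comes in with a bond order of 1.33 for C4-C3.

B: Back to my opening question, then.

A: Now the climb: counting starts at the starting minimum, in gas-phase free energy (1 atm, 298 K, low modes after Grimme). Behind the energies and geometries stands OrbMol v2, a neural network potential. The potential was trained to match ωB97M-V in def2-TZVPD. A small network taught on like steps at the potential's target DFT level adjusted the electronic energies and left the geometries unchanged. This step carries a 44.0 kcal/mol barrier. The barrier belongs to one initial conformer.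

B: And where does the step finish?

A: The products come with a 3.2 kcal/mol reaction energy between the path's two minima, the products staying together as one complex. The correction enters the electronic energy only, and the thermal terms are the potential's own.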